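Student: Looking only at the two drawn molecules, what would one say about the transition state of this ring closure, and what does the calculation give for it?

Tutor: Let me begin where the forecaster began. On seeing the structures, the forecaster thought of a three-atom unit adding across a double bond. To name things properly: partner A is `[NH2+]=[C-:9][N:8]=[C:4]=O`, which bears C4, N8 and C9, and partner B is `[CH2:1]=[CH:5]N`, which bears C1 and C5. The whole step is `N[CH:5]=[CH2:1].[NH2+]=[C-:9][N:8]=[C:4]=O>>N[C:9]1=[N:8][C:4](=O)[CH2:1][CH:5]1N`. As drawn, C9 carries a formal negative charge and an amino-type nitrogen with a formal positive charge beside it. N8 links C9 to C4, and C4 is doubly bonded both to N8 and to an oxygen. In the other molecule an amino group stands on C5, and C1 is the methylene end of the double bond. Two new bonds close the ring of the product, C5-C9 forms and C1-C4 forms.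

The forecaster reasoned that C9 should be the nucleophilic end of its molecule and that C4 should be the electrophilic end. It reasoned that the amino group on C5 would push electron density onto C1. The forecaster concluded that C1 would attack C4, and that C5 would then take on iminium character and be captured by C9. The forecaster argued that C5 could become electrophilic only as the bond at C1 develops. From this it expected the two forming bonds to stand at unequal lengths at the saddle point, with the contact at C9 expected to be the longer one. The forecaster judged both molecules to be highly reactive and thought the polar pairing a good one. It assumed that not much geometric reorganisation would be needed on the way to the saddle. The barrier from the complex should therefore be small in its view, and the transition state was expected to lie early along the path.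

Now to the optimised saddle point, where the reacting atoms form a ring of five atoms. Take the bond at the methylene end to start with. The geometry has C1-C4 measuring 2.23 Å at the transition state. On that distance, the forecast of 2.10 Å for C1-C4 is 0.13 Å shorter than the calculated value and counts as a hit. The other contact joins the carbon with the amino group to C9, and the structure shows C5-C9 measuring 2.71 Å. The forecast of 2.70 Å for C5-C9 is 0.01 Å shorter than the calculated value and counts as a hit. For scale, the ring of the finished product has C5-C9 measuring 1.54 Å at the product end of the path and C1-C4 measuring 1.54 Å.

Distances are one way to look at a forming bond; the electrons shared across it are another. A word on terms: by bond order is meant the Wiberg bond order in the IAO basis, by charge the IAO charge, at B3LYP-D3(BJ)/def2-SVP. Counted this way, the bond order of C5-C9 at the transition state, 0.11, is smaller than that of C1-C4, 0.26. Set against the product, C1-C4 has covered 28% of the way to its product bond order at the transition state, while C5-C9 has covered 12% of the way to its product bond order. The bonds inside the two molecules can be asked about as well. The former double bond of partner B shows a bond order of 1.56 for C5-C1, and inside partner A the calculation finds a bond order of 1.62 for C4-N8 and a bond order of 1.31 for C9-N8. Electrons have also moved between the molecules: partner B has given up 0.14 e of charge at the transition state. The orbital energies of the separate molecules speak to the direction of that flow, because the gap from the HOMO of partner A to the LUMO of partner B at B3LYP-D3(BJ)/def2-SVP, 7.0 eV, is larger than the gap from the HOMO of partner B to the LUMO of partner A at B3LYP-D3(BJ)/def2-SVP, 4.6 eV. As a single figure for both new bonds, on average the two forming bonds stand at 20% of their change in bond order at the transition state. That brings us to the place of the saddle on the path: the blind forecast that the transition state would be early holds: the saddle point is early.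

What remains is your question of height. The convention comes before any energy: barriers are counted from the complex of the two partners; unless something else is named they are given in electronic energy, in the gas phase, at ωB97M-V/def2-TZVP//B3LYP-D3(BJ)/def2-SVP. From end to end, the path has a reaction energy in electronic energy between the minima at the two ends of the path at ωB97M-V/def2-TZVP//B3LYP-D3(BJ)/def2-SVP in the gas phase that comes to -57.0 kcal/mol. The climb to the saddle point comes out as a barrier of 12.2 kcal/mol in electronic energy above the complex of the two partners at ωB97M-V/def2-TZVP//B3LYP-D3(BJ)/def2-SVP in the gas phase. Here the blind forecast of 7.0 kcal/mol for the barrier in electronic energy above the complex of the two partners at ωB97M-V/def2-TZVP//B3LYP-D3(BJ)/def2-SVP in the gas phase lies 5.2 kcal/mol under the calculated value.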